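Which bonds change in this step, and what do I make of its barrier?

Start with the drawing: `CCC(=O)[C:10]1=[CH:5][CH2:9][CH:7]=[C:3](C)[CH2:1]1>>CCC(=O)[c:10]1[cH:5][cH:9][cH:7][c:3](C)[cH:1]1.[H][H]`.

As drawn, from left to right, this step is a loss of dihydrogen from a cyclohexa-1,4-diene to an arene.

The reactant is a ketone whose propanoyl group stands on the ring carbon C10, and a methyl group stands on C3. The reacting atoms are C9 and C1, the two ring methylene carbons, with H9 on C9 and H1 on C1. C1 lies between the two substituted carbons, C10 and C3. C9 lies between C5 and C7, each of which carries one hydrogen. The double bonds of the diene are C5-C10 and C3-C7. In the step, H9-C9 breaks and C1-H1 breaks, and the new bond H9-H1 forms. C9 and C1 each keep one hydrogen. The ring bonds C9-C5, C9-C7, C10-C1 and C1-C3, single in the diene, gain double-bond character, and C5-C10 and C3-C7 become ring bonds of the arene. The products are that arene, an aryl ketone, and dihydrogen.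

As its zero a barrier has the reactant at its lowest located minimum; one level serves throughout, B3LYP-D3(BJ)/def2-SVP, and the energies are electronic; no structure was relaxed in a solvent model: each such model acts on the gas-phase geometries as they are.

For this step a barrier of 46.3 kcal/mol in the gas phase stands beside one of 46.2 kcal/mol in a conductor-like polarizable continuum model of acetonitrile; that makes a shift of -0.1 kcal/mol.

In the class as counted, 117 steps, the shift of the barrier has -0.3 kcal/mol as its median and -0.5 kcal/mol to -0.1 kcal/mol as the span of eight in ten; this step is one of the counted; it lies at the upper edge of that span.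

For a further step that belongs to this class, to get the barrier in the conductor-like model of acetonitrile, take 0.3 kcal/mol off the one in the gas phase, the margin being 0.2 kcal/mol (so far does the span reach from its median); what the margin covers is the shift's spread among the counted steps, not a model's error; with 0.2 kcal/mol of margin on 0.3 kcal/mol, eight cases of ten share the sign of the shift, while its size runs from -0.5 kcal/mol to -0.1 kcal/mol.

Taking this step as the case, 46.3 kcal/mol less 0.3 kcal/mol is 46.0 kcal/mol, and the calculation in the conductor-like model of acetonitrile has 46.2 kcal/mol; the gap, 0.2 kcal/mol, lies inside the margin; without the 0.3 kcal/mol of the rule the gap is 0.1 kcal/mol, the smaller of the two: here the 0.3 kcal/mol takes the estimate further off.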